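Let us begin with what the forecaster could see: the structures, the bonds that change, the level and the medium. It could see no number of any kind.

Here is the drawing on our board: `FC(c1cccnc1-c1cc2c(cc1)c(nc(C[N:5](C)CCC[CH2:8][Br:3])n2)Nc1ccc(cc1)C(F)(F)F)(F)F>>C1C[CH2:8][N+:5](Cc2nc(Nc3ccc(cc3)C(F)(F)F)c3c(cc(cc3)-c3c(cccn3)C(F)(F)F)n2)(C)C1.[Br-:3]`.

The reaction is a cyclisation in which an amine displaces bromide from its own chain.

We read the drawing together. N5 carries a methyl group, a methylene joined to the fused ring system, and a chain of four carbons whose terminal carbon C8 bears Br3. N5-C8 forms and C8-Br3 breaks. The product has a five-membered ring with a positive charge on its nitrogen, next to a bromide anion.

Now we follow the forecaster's thinking. The forecaster reasoned that N5 would attack C8 from the rear. It expected a neutral molecule to give a cation and a bromide anion that would stay together as a contact ion pair. The forecaster argued that in the gas phase only the attraction within the pair and the polarizability of the large molecule could pay for separating the charges. It expected the carbon-bromine bond to stretch a good deal before the charge would be stabilised, and it expected the new bond to be well formed at that point. The forecaster thought that bromide would be a good leaving group. It judged a tether of four carbons favourable for ring closure. The forecaster reasoned that freezing the chain would cost little. It thought the electron-poor ring would slightly reduce the nucleophilicity of the nitrogen, and it thought the polarizable ring system could help with the growing dipole. Those two effects should roughly cancel. The forecaster expected the forming bond to be somewhat longer than a finished one, and it expected the ring constraint to lengthen it slightly beyond open systems. The breaking bond should be stretched well beyond its normal length.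

Now we turn to the calculation.

Coordinates and energies stem from OrbMol v2 (a neural network potential).

The scale is gas-phase electronic energy, from the minimum on the reactant side.

How high is the climb? The computation returns a barrier of 24.7 kcal/mol. The barrier is that of one initial conformer.

The blind guess of 23.0 kcal/mol for the barrier lies 1.7 kcal/mol under the calculated value.

For the step as a whole we note a reaction energy of -1.1 kcal/mol from the first minimum to the last, where the products stay together as an ion pair.

How far have the two bonds changed? GFN2-xTB gave the bond orders, of Wiberg's kind. We write up a bond order of 0.34 for N5-C8 in the transition state and a bond order of 0.54 for C8-Br3.

Beside those we put an N5-C8 distance of 2.01 Å in the transition structure.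

The guess of 2.02 Å for N5-C8 is 0.01 Å longer than the calculated value.

For comparison we add an N5-C8 distance of 1.51 Å at the path's product end.

The leaving group remains. On the board we set a C8-Br3 distance of 1.95 Å in the path's first minimum next to a C8-Br3 distance of 2.50 Å at the transition state.

The forecast of 2.57 Å for C8-Br3 is 0.07 Å longer than the calculated value. The potential was trained to match ωB97M-V/def2-TZVPD.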